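`COC(=O)[N-:6]/[N+:2](C)=[N:5]/C.O=[N+]([O-])[CH:8]=[CH2:4]`

Same in both reactions: the alkene `[CH2:4]=[CH:8][N+](=O)[O-]`, with the nitro group on C8 and a plain methylene end at C4, and the three-nitrogen chain of the dipole. In that chain N2 is the middle atom, drawn with a formal plus charge and a methyl group. N5 is double-bonded to it and carries a methyl group too. N6 sits at the other end with the formal minus charge. Both reactions form N5-C4 and N6-C8, closing a ring of five atoms with N2 in it and C4 bonded to C8.

The one thing that differs is the group on N6. One member carries the methoxycarbonyl group there: `COC(=O)[N-:6]/[N+:2](C)=[N:5]/C.O=[N+]([O-])[CH:8]=[CH2:4]>>COC(=O)[N:6]1[N:2](C)[N:5](C)[CH2:4][C@@H:8]1[N+](=O)[O-]`. The other carries a methyl group: `C/[N:5]=[N+:2](\C)[N-:6]C.O=[N+]([O-])[CH:8]=[CH2:4]>>C[N:5]1[N:2](C)[N:6](C)[C@@H:8]([N+](=O)[O-])[CH2:4]1`. That puts the change directly on a reacting atom: N6 gains a bond to C8.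

Open questions for later me. What does this swap do to the barrier? How does N6-C8, the bond at the changed atom, stand at the transition state in each member? How does N5-C4, at the other end of the dipole, respond? Where does each step end?

Convention for the energies: unless something else is named, an energy here is an electronic energy at ωB97M-V/def2-TZVP on geometries from B3LYP-D3(BJ)/def2-SVP in the gas phase and a barrier is counted from the separated molecules. Each member's transition state is the exo one; the endo paths are not compared here. Going through the swap of the group on N6, from the methyl member to the methoxycarbonyl member the barrier in electronic energy above the separated molecules at ωB97M-V/def2-TZVP//B3LYP-D3(BJ)/def2-SVP in the gas phase goes down by 3.6 kcal/mol, from 11.2 kcal/mol to 7.6 kcal/mol.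

Now the transition states, one bond at a time. The bond orders are of Wiberg's kind, in the IAO basis, at B3LYP-D3(BJ)/def2-SVP. The group was swapped on N6. The bond to look at next is N6-C8. Across the pair, N6-C8 at the transition state of the methyl member, 2.58 Å, is longer than that bond at the transition state of the methoxycarbonyl member, 2.44 Å. Over at the other end of the dipole, N5-C4 at the transition state of the methyl member, 1.85 Å, is shorter than that bond at the transition state of the methoxycarbonyl member, 1.89 Å.

Inside one member, which of the two new bonds has come further? At the transition state of the methyl member, N6-C8 is less advanced than N5-C4, and at the transition state of the methoxycarbonyl member, N6-C8 is less advanced than N5-C4. On how evenly the two bonds develop, the two members are about the same in the share of its change in bond order that N5-C4 has made and the share of its change in bond order that N6-C8 has made, all at the transition state. And where do the two saddle points sit on their paths? The transition state is early in both members.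

Now the end of the step. Both products are saturated rings with N6, N2 and N5 in a row. The reaction energy in electronic energy between the separate, relaxed molecules of the two sides at ωB97M-V/def2-TZVP//B3LYP-D3(BJ)/def2-SVP in the gas phase for the methoxycarbonyl member, -51.6 kcal/mol, is lower than that for the methyl member, -39.2 kcal/mol.

For these notes I also keep a second pair of barriers: the barrier in electronic energy above the separated molecules at B3LYP-D3(BJ)/def2-SVP in the gas phase for the methoxycarbonyl member, 0.2 kcal/mol, is lower than that for the methyl member, 5.2 kcal/mol.

Does the N6-C8 distance at the transition state go along with the barrier in this pair?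

In this pair the lower barrier in electronic energy above the separated molecules at ωB97M-V/def2-TZVP//B3LYP-D3(BJ)/def2-SVP in the gas phase goes with the shorter N6-C8 distance at the transition state.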